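On seeing `CC(=O)[CH:5]=[N+:8]=[N-:4].COC(=O)O[CH:9]=[C:1](C)C>>COC(=O)O[C@H:9]1[C@H:5](C(C)=O)[N:8]=[N:4][C:1]1(C)C`, the forecaster pictured the chain C5, N8 and N4 adding across the carbon-carbon double bond of the other molecule to close a ring of five atoms.

The step drawn here, read from left to right, is a 1,3-dipolar cycloaddition of a diazo compound to an alkene.

Partner A is `CC(=O)[CH:5]=[N+:8]=[N-:4]`, which bears N4, C5 and N8, and partner B is `COC(=O)O[CH:9]=[C:1](C)C`, which bears C1 and C9. In the drawing, C5 carries the acetyl group and is joined to N8, and N8 is joined to the end nitrogen N4. C9 carries the oxygen of the carbonate group, and C1 carries two methyl groups. The new ring runs from C9 to C5, N8, N4 and C1, and back to C9. C5-C9 forms and N4-C1 forms in the same step, while C5-N8 drops to a single bond and C9-C1 drops to a single bond.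

What should the two new bonds look like at the transition state? The forecaster reasoned that the acetyl group on C5 would draw electron density out of the dipole and make N4 its more electrophilic end. It reasoned that the carbonate oxygen would push density onto C1. The forecaster concluded that N4 and C1 would have the strongest interaction and that C5-C9 would trail, since C9 would be the less nucleophilic carbon. It expected the two methyl groups on C1 to push back against N4 and to keep that bond from getting too short. N4-C1 should still be clearly shorter than C5-C9.

How high should the barrier be, and where should the transition state stand? The forecaster judged that the activated dipole and the donor-bearing alkene would ease the addition. It reasoned that the s-cis path would keep the accepting orbital of the dipole low. The two methyl groups and the need to make two bonds at once should push the barrier up against that. Two forming bonds that both stay long would place the transition state early along the path.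

What does the climb come to? Unless the sentence names something else, read every energy as electronic energy at ωB97M-V/def2-TZVP on geometries from B3LYP-D3(BJ)/def2-SVP in the gas phase and every barrier as measured from the separated molecules. One figure is a barrier of 15.4 kcal/mol above the separated molecules, in electronic energy at B3LYP-D3(BJ)/def2-SVP in the gas phase. The other figure is a barrier of 21.0 kcal/mol above the separated molecules, in electronic energy at ωB97M-V/def2-TZVP//B3LYP-D3(BJ)/def2-SVP in the gas phase. The blind forecast of 19.0 kcal/mol for the barrier in electronic energy above the separated molecules at ωB97M-V/def2-TZVP//B3LYP-D3(BJ)/def2-SVP in the gas phase was 2.0 kcal/mol too low, which counts as a hit.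

What stands at the other end of the step? The calculation finds a reaction energy of -32.6 kcal/mol between the separate, relaxed molecules of the two sides, in electronic energy at ωB97M-V/def2-TZVP//B3LYP-D3(BJ)/def2-SVP in the gas phase.

What does it cost to bring each partner into shape for the encounter? The electronic distortion energy of partner B at B3LYP-D3(BJ)/def2-SVP in the gas phase, 12.7 kcal/mol, is smaller than that of partner A, 26.3 kcal/mol. Once distorted, the partners meet with an electronic interaction energy of -23.7 kcal/mol between the two distorted partners at the transition state at B3LYP-D3(BJ)/def2-SVP in the gas phase.

Which pair of frontier orbitals lies closer in energy? The gap from the HOMO of partner A to the LUMO of partner B at B3LYP-D3(BJ)/def2-SVP, 7.0 eV, is larger than the gap from the HOMO of partner B to the LUMO of partner A at B3LYP-D3(BJ)/def2-SVP, 4.4 eV.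

How long are the new bonds at the transition state? The optimised structure has C5-C9 measuring 2.24 Å at the transition state. The forecast of 2.45 Å for C5-C9 was 0.21 Å too long. For the other new bond, the structure has N4-C1 measuring 2.12 Å. The forecast of 2.15 Å for N4-C1 was 0.03 Å too long, which counts as a hit. The path closes with C5-C9 measuring 1.53 Å at the product end of the path and N4-C1 measuring 1.50 Å.

Bond orders come next, and the charges are IAO charges and the bond orders are of Wiberg's kind, in the IAO basis, at B3LYP-D3(BJ)/def2-SVP. What do the bonds of the reacting atoms carry at the transition state? The bond order of C5-C9 at the transition state, 0.36, and that of N4-C1, 0.37, are about the same. The bonds that the partners bring along stand at a bond order of 1.22 for C5-N8 at the transition state, a bond order of 1.43 for C9-C1 and a bond order of 2.25 for N8-N4.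

Does the path pause anywhere on its way to the ring? The path runs in one stage, and along the path N4-C1 and C5-C9 change together. The transition state has a synchronicity of 0.97 at the transition state.

Where, then, does the transition state stand on the way from the partners to the ring? C5-C9 has covered 36% of the way to its product bond order at the transition state, and N4-C1 has covered 38% of the way to its product bond order. On average the two forming bonds stand at 37% of their change in bond order. The blind forecast that the transition state would be early holds: the saddle point is early.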